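`[Rh+2:6]<-1<-2<-3<-4(<-[n:1]5c(nc(cc5C)Nc5ccc(F)c(C#N)c5)-c5cccc[cH:3]5)([O:4]C(=[O:5])C)<-[c]5([c]1([c]2([c-]4([c]53C)C)C)C)C>>[Rh+2:6]<-1<-2<-3<-4<-5([c:3]6c(-c7nc(Nc8ccc(c(C#N)c8)F)cc([n:1]75)C)cccc6)(<-[O:4]=C(C)[OH:5])<-[c]5(C)[c]1(C)[c-]4([c]3([c]25C)C)C` Start at the cyano group, on a ring that also carries a fluorine beside it. An amino link leads from that ring to a pyrimidine, which holds a methyl on one side of N1 and an aryl ring on the other. That aryl ring carries C3 at its ortho position, and C3 carries H3. N1 and O4 both sit on Rh6, and O5 stays off the metal. An arrow in the drawing shows a ligand atom that lends electrons to the metal, and neighbouring carbons with arrows are held side-on as one unit. The ligands of Rh6 at the start include pentamethylcyclopentadienyl and acetate. Though it is not drawn, at the start C3 is in contact with Rh6. What happens here is a carbon-hydrogen cleavage at rhodium in which a bound carboxylate takes the hydrogen. As drawn, Rh6-C3 and H3-O5 form, and C3-H3 breaks. Behind geometries and energies stands a neural network potential named OrbMol v2.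

Given the structures, the kind of step and a remark on the starting form, and no number, the forecaster took the metal for a cationic, electron-poor rhodium centre that pulled hard on arene carbon C3 while the acetate served as an internal base. It reasoned that N1 anchored the metal, that the forming metal ring had a comfortable size, and that the contact between C3 and Rh6 at the start had already paid part of the cost. What remained, in its view, was turning the aryl ring into the chelate plane against the methyl beside N1. It gave the amino substituent little say over the aryl carbon-hydrogen bond, and it saw O4 staying on the metal while O5 reached for H3, which pointed to a modest barrier. At the saddle point it pictured the bond from Rh6 to C3 almost formed and the proton about midway, somewhat early. It judged that trading a carbon-hydrogen bond and a strong metal-carboxylate bond for a metal-aryl bond and a weakly held acetic acid, offset by chelation strain, left the step slightly downhill.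

OrbMol v2 imitates ωB97M-V/def2-TZVPD, and a small network trained at that level on similar steps corrected the electronic energies. Zero-point energy is not part of the electronic energies, and a hydrogen moves in this step. The whole carries a single positive charge, with no counterion. Opening the carboxylate chelate comes before this step and is not in the barrier. The zero is the first minimum, in gas-phase electronic energy. The step faces a 6.7 kcal/mol barrier. A single initial conformer underlies the barrier. The forecast of 11.0 kcal/mol for the barrier turned out 4.3 kcal/mol too high. The second minimum sits 9.1 kcal/mol below the first, and this step carries a barrier that comes to 15.8 kcal/mol for the way back. On the end minus the start the forecaster gave -1.0 kcal/mol, which is 8.1 kcal/mol too high.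

The geometry comes next. Rh6-C3 measures 2.21 Å in the transition structure, against 2.56 Å before the step and 2.04 Å after the step. For Rh6-C3 at the transition state the guess came to 2.20 Å, 0.01 Å too short. C3-H3 is 1.10 Å before the step and 1.33 Å at the saddle point. The guess of 1.33 Å for C3-H3 at the transition state met the computed value. H3-O5 is 1.33 Å in the transition state and 0.98 Å after the step. Along the path of H3, the angle C3-H3-O5 measures 164° at the saddle. On the acetate side, Rh6-O4 passes from 2.05 Å through 2.11 Å at the transition state to 2.18 Å. The angle O4-Rh6-C3 measures 101° in the transition structure. In the new ring, at the saddle point the angle N1-Rh6-C3 is 77°, after the step 79°.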